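`CO[C:8](C)=[C:1]=O.C[CH:9]=[O:3]`

C8-C9 forms, C1-O3 forms, C8-C1 drops to a single bond and C9-O3 drops to a single bond: that is the whole job, written out as `CO[C:8](C)=[C:1]=O.C[CH:9]=[O:3]>>CO[C@@:8]1(C)[C:1](=O)[O:3][C@@H:9]1C`. Nothing leaves and nothing is added, so every atom of both starting molecules is still there in the product.

The first molecule is `CO[C:8](C)=[C:1]=O`. Its backbone is a short chain: an oxygen double-bonded to C1, and C1 double-bonded to C8. C1 carries nothing else, neither a hydrogen nor another group. C8 is the end carbon of the chain, and it carries a methoxy group and a methyl group. The second molecule is acetaldehyde, `C[CH:9]=[O:3]`. Its carbonyl carbon C9 carries a methyl group and one hydrogen, and O3 is its carbonyl oxygen. Neither starting molecule has a ring.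

The two molecules pair up end to end: the end carbon of the chain meets the carbonyl carbon, and the middle carbon of the chain meets the carbonyl oxygen.

The product is `CO[C@@:8]1(C)[C:1](=O)[O:3][C@@H:9]1C`. It holds a four-membered ring. Going round that ring, the atoms are C8, C1, O3 and C9, and then back to C8. C1 still has its outer oxygen double-bonded to it, and C1, that oxygen and O3 make up an ester group built into the ring. O3 is the ring oxygen, and it links C1 to C9. The methoxy group and the methyl group of the first molecule both stay on C8, which now has four different neighbours. The methyl group and the hydrogen of acetaldehyde stay on C9, which is a stereocentre as well. Both centres are drawn with a set configuration.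

As drawn, this reaction is a [2+2] cycloaddition of a ketene with a carbonyl compound to a beta-lactone; a card of that class is counted over 32 such reactions that we have computed ourselves, each with a path that joins its two ends; all of them pair a disubstituted ketene with an aliphatic aldehyde, and vary in the second group, beside methyl, on the ketene's end carbon and in the group on the aldehyde's carbonyl carbon. Energies are electronic energies at ωB97M-V/def2-TZVP//B3LYP-D3(BJ)/def2-SVP in the gas phase; a barrier counts from the separated molecules. From 16.3 kcal/mol to 26.7 kcal/mol run the middle eight tenths of the card's barriers; the median of all is 22.8 kcal/mol. Tried on its own members, each left out in turn, the median of the others misses the calculated barrier by 3.5 kcal/mol on the mean; 25% of these estimates lie within two kcal/mol. Made without this reaction, the estimate is 22.9 kcal/mol. The barrier from the calculation itself is 16.2 kcal/mol. That lies at the lower edge of the span of the card's middle eight tenths. The estimate missed by 6.7 kcal/mol, too high; that is larger than the card's mean error of 3.5 kcal/mol. At the saddle point, C8-C9: between 2.13 Å and 2.56 Å in eight of ten of the card's reactions, 2.35 Å by the card's estimate, 2.56 Å in the calculation; C1-O3: between 1.66 Å and 2.14 Å in eight of ten of the card's reactions, 1.85 Å by the card's estimate, 1.82 Å in the calculation. The saddle point is early, judged by how far the bond changes have come.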